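What is the barrier of the step `COC(=O)O[CH:4]=[CH2:8].N#Cc1cccc([C:3](=[O:2])[O:6][OH:1])c1>>COC(=O)O[C@H:4]1[CH2:8][O:1]1.N#Cc1cccc([C:3]([OH:2])=[O:6])c1`, and how does its number depend on the kind of energy, the level and the medium?

On the left, C4 carries the oxygen of a methyl carbonate group, and C8 is the bare methylene end of the double bond. In the partner, O1 bears H1 and is bonded to O6. O6 is bonded to C3, and C3 bears the carbonyl oxygen O2 and a benzene ring with a cyano group in the meta position. On the right, O1 bridges C4 and C8, and the former H1 sits on O2. So C8-O1, C4-O1 and H1-O2 form, while O1-H1 and O1-O6 break. C8-C4 drops to a single bond, O6-C3 rises to a double bond and C3-O2 drops to a single bond. As drawn, from left to right, this step is an epoxidation of an alkene by a peracid (the Prilezhaev reaction).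

The forecaster reasoned that the oxygen on C4 would share its lone pair with the carbonate carbonyl, so the double bond would be only modestly richer than an unsubstituted one. The forecaster reasoned that the meta cyano group would make the peracid more electrophilic. Both effects should lower the barrier relative to an unactivated pairing. The forecaster judged that trading the oxygen-oxygen bond and the carbon-carbon pi bond for two carbon-oxygen bonds and a carboxylic acid carbonyl would make the step strongly exothermic.

What follows is electronic energy at ωB97M-V/def2-TZVP on geometries from B3LYP-D3(BJ)/def2-SVP in the gas phase wherever nothing else is named, with each barrier counted from the separated molecules. The calculation gives a barrier of 23.1 kcal/mol in electronic energy above the separated molecules at ωB97M-V/def2-TZVP//B3LYP-D3(BJ)/def2-SVP in the gas phase. The blind forecast of 15.0 kcal/mol for the barrier in electronic energy above the separated molecules at ωB97M-V/def2-TZVP//B3LYP-D3(BJ)/def2-SVP in the gas phase came out 8.1 kcal/mol too low.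

The next term on the way through the kinds of energy brings a barrier of 23.1 kcal/mol in electronic energy with zero-point energy above the separated molecules at ωB97M-V/def2-TZVP//B3LYP-D3(BJ)/def2-SVP in the gas phase. Thermal terms then lead to a barrier of 23.0 kcal/mol in enthalpy above the separated molecules at ωB97M-V/def2-TZVP//B3LYP-D3(BJ)/def2-SVP in the gas phase.

The free energy of activation is the difference in free energy between the saddle point and the separated molecules, at a stated temperature and standard state. On this definition the step has a barrier of 35.1 kcal/mol in free energy (harmonic, 1 atm) above the separated molecules at ωB97M-V/def2-TZVP//B3LYP-D3(BJ)/def2-SVP in the gas phase. The other treatment of the low modes leads to a barrier of 36.9 kcal/mol in free energy (low modes after Grimme, 1 atm) above the separated molecules at ωB97M-V/def2-TZVP//B3LYP-D3(BJ)/def2-SVP in the gas phase. The standard state comes next, with a barrier of 33.2 kcal/mol in free energy (harmonic, 1 M) above the separated molecules at ωB97M-V/def2-TZVP//B3LYP-D3(BJ)/def2-SVP in the gas phase. Its counterpart for the other treatment is a barrier of 35.0 kcal/mol in free energy (low modes after Grimme, 1 M) above the separated molecules at ωB97M-V/def2-TZVP//B3LYP-D3(BJ)/def2-SVP in the gas phase.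

The same geometries can then be taken through other levels. With the saddle point and the minima on both sides kept as optimised at B3LYP-D3(BJ)/def2-SVP, the barrier in electronic energy above the separated molecules in the gas phase comes to 11.2 kcal/mol at B3LYP-D3(BJ)/def2-SVP, 13.9 kcal/mol at B3LYP-D3(BJ)/def2-TZVP, 15.3 kcal/mol at PBE0-D3(BJ)/def2-SVP and 23.1 kcal/mol at ωB97M-V/def2-TZVP. For the basis set, set against B3LYP-D3(BJ)/def2-SVP, B3LYP-D3(BJ)/def2-TZVP//B3LYP-D3(BJ)/def2-SVP raises the barrier, counted from the separated molecules, by 2.7 kcal/mol, both in electronic energy in the gas phase. For the functional, set against B3LYP-D3(BJ)/def2-SVP, PBE0-D3(BJ)/def2-SVP//B3LYP-D3(BJ)/def2-SVP raises the barrier, counted from the separated molecules, by 4.1 kcal/mol, both in electronic energy in the gas phase.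

Solvent comes last, beginning with acetonitrile: going from the gas phase to a conductor-like polarizable continuum model of acetonitrile at B3LYP-D3(BJ)/def2-SVP, in electronic energy, moves the barrier, counted from the separated molecules, by 1.0 kcal/mol, which counts as about the same, while going from the gas phase to the SMD (solvation model based on density) continuum model of acetonitrile at B3LYP-D3(BJ)/def2-SVP, in electronic energy, lowers the barrier, counted from the separated molecules, by 1.1 kcal/mol. Toluene is the other case: going from the gas phase to a conductor-like polarizable continuum model of toluene at B3LYP-D3(BJ)/def2-SVP, in electronic energy, moves the barrier, counted from the separated molecules, by 0.4 kcal/mol, which counts as about the same, and going from the gas phase to the SMD (solvation model based on density) continuum model of toluene at B3LYP-D3(BJ)/def2-SVP, in electronic energy, moves the barrier, counted from the separated molecules, by 0.4 kcal/mol, which counts as about the same.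

The path ends with a -53.2 kcal/mol reaction energy in electronic energy between the minima at the two ends of the path at B3LYP-D3(BJ)/def2-SVP in the gas phase. The same ends give a -53.9 kcal/mol reaction energy in electronic energy between the minima at the two ends of the path at ωB97M-V/def2-TZVP//B3LYP-D3(BJ)/def2-SVP in the gas phase. The step has a -52.1 kcal/mol reaction energy in electronic energy between the separate, relaxed molecules of the two sides at ωB97M-V/def2-TZVP//B3LYP-D3(BJ)/def2-SVP in the gas phase. The blind forecast of -52.0 kcal/mol for the reaction energy in electronic energy between the separate, relaxed molecules of the two sides at ωB97M-V/def2-TZVP//B3LYP-D3(BJ)/def2-SVP in the gas phase came out 0.1 kcal/mol too high, which counts as a hit.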